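`C=C[C:3](O)([C-:1]=[NH2+:5])[C:2](=O)O`

Notes to self on the carboxyl shift. Bonds to track: C2-C1 forms and C2-C3 breaks. That is the whole skeleton change: the carboxylic acid carbon C2 leaves C3 and ends up on the neighbouring carbon C1.

Starting structure is `C=C[C:3](O)([C-:1]=[NH2+:5])[C:2](=O)O`. C3 carries four things: the vinyl group, a hydroxyl group, the acid carbon C2, and C1. C1 is drawn with a negative formal charge and a double bond to N5, which is drawn with the positive formal charge and two hydrogens. The product is `C=C/[C:3](O)=[C:1](/[C:2](=O)O)[NH2:5]`. There C1 holds the acid group and a plain amino group, and it is drawn with a double bond to C3, which keeps its hydroxyl and vinyl groups. Reading the drawings: C1-N5 drops to a single bond, and C3-C1 rises to a double bond. Both formal charges are gone in the product.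

At the saddle point the reacting atoms C1, C2 and C3 form a ring of three atoms, with C2 bridging the two carbons it moves between.

The saddle point and the minima on both sides were optimised at B3LYP-D3(BJ)/def2-SVP; the other levels are single points on those structures. Convention for my energies: what follows is electronic energy at B3LYP-D3(BJ)/def2-SVP in the gas phase wherever nothing else is named, with each barrier counted from the minimum at the reactant end of the path.

Questions I want answered. How much does the barrier move on going to B3LYP/def2-SVP? And how much on going to M06-2X/def2-TZVP?

Shifts come ahead of the absolute values. For this saddle point the calculation finds that, set against B3LYP-D3(BJ)/def2-SVP, B3LYP/def2-SVP//B3LYP-D3(BJ)/def2-SVP moves the barrier, counted from the minimum at the reactant end of the path, by 0.8 kcal/mol, which counts as about the same, both in electronic energy in the gas phase. Turning to the other level, set against B3LYP-D3(BJ)/def2-SVP, M06-2X/def2-TZVP//B3LYP-D3(BJ)/def2-SVP raises the barrier, counted from the minimum at the reactant end of the path, by 1.6 kcal/mol, both in electronic energy in the gas phase.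

Now the barriers themselves, same order of levels. According to the calculation, keeping the structures of the saddle point and of the minima on both sides as B3LYP-D3(BJ)/def2-SVP gave them, the barrier in electronic energy above the minimum at the reactant end of the path in the gas phase is 23.7 kcal/mol at B3LYP-D3(BJ)/def2-SVP, 22.9 kcal/mol at B3LYP/def2-SVP and 25.3 kcal/mol at M06-2X/def2-TZVP.

Reaction energies get their own paragraph. How high does the product minimum lie relative to the reactant minimum? To begin with, the calculation gives a -42.7 kcal/mol reaction energy in electronic energy between the minima at the two ends of the path at B3LYP-D3(BJ)/def2-SVP in the gas phase. Next, the calculation gives a -43.7 kcal/mol reaction energy in electronic energy between the minima at the two ends of the path at B3LYP/def2-SVP//B3LYP-D3(BJ)/def2-SVP in the gas phase. The third value from the calculation is a -38.1 kcal/mol reaction energy in electronic energy between the minima at the two ends of the path at M06-2X/def2-TZVP//B3LYP-D3(BJ)/def2-SVP in the gas phase.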